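Bonds to make and break in `COC[C:2]#[N+:1][N-:8][C:7](c1ccccc1)=[O:3]>>COC[c:2]1[n:1][n:8][c:7](-c2ccccc2)[o:3]1`: C2-O3 has to be made, no bond comes apart outright, and N8-C7, C2-N1 and C7-O3 change order. As drawn, from left to right, this step is a ring closure of an N-acyl nitrile imine to a 1,3,4-oxadiazole.

Start with the reactant. It holds an open chain of five reacting atoms: C2, N1, N8, C7 and O3, in that sequence. C2 is triply bonded to N1. N1 carries the formal plus charge and its neighbour N8 the formal minus charge, so the molecule is neutral overall, with the two charges on adjacent nitrogens. On C2 sits a methoxymethyl group: a methylene joined to C2, then an ether oxygen, then a methyl group. That ether oxygen is unlabelled and takes no part in the bonds that change. C2 bears nothing else. At the other end of the chain, C7 is a carbonyl carbon, with a double bond to O3, a single bond to N8 and a phenyl group as its third substituent. O3 is a terminal atom, bonded to C7 alone. C2 and O3 are the two ends of the chain, and they are the pair that has to join.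

Joining them closes a five-membered ring, and the formal charges are gone. C2-O3 is the new bond. N8-C7 rises to a double bond and C7-O3 drops to a single bond. C2-N1, triple in the reactant, is a double bond in a Kekulé drawing of the ring. O3 now has two ring neighbours, and the methoxymethyl and phenyl groups hang on the ring at C2 and C7.

Electronic energies in the gas phase, barriers from the reactant at its lowest located minimum; both levels on geometries from B3LYP-D3(BJ)/def2-SVP. This step's barrier reads 7.0 kcal/mol at B3LYP-D3(BJ)/def2-SVP and 6.0 kcal/mol at B3LYP-D3(BJ)/def2-TZVP, a move by -1.0 kcal/mol. The class's own record, 97 steps computed alike: a median move of -0.2 kcal/mol, eight of ten from -0.9 kcal/mol to -0.1 kcal/mol: this step lies under the lower end of that span. Between B3LYP-D3(BJ)/def2-SVP and B3LYP-D3(BJ)/def2-TZVP the class's median move is small, -0.2 kcal/mol: on a next step of this class computed alike it is the allowance that counts: 0.7 kcal/mol around the barrier at B3LYP-D3(BJ)/def2-SVP with the median added, as in eight of ten or more of these steps. On this step itself 7.0 kcal/mol with the median added gives 6.8 kcal/mol, 0.8 kcal/mol from the 6.0 kcal/mol at B3LYP-D3(BJ)/def2-TZVP: outside that allowance; taken as it is, the barrier at B3LYP-D3(BJ)/def2-SVP misses that at B3LYP-D3(BJ)/def2-TZVP by 1.0 kcal/mol; this step is itself among the 97 steps counted.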